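How high is the barrier of this step, and what does its transition state look like?

Let us begin with what the forecaster could see, and what it could not. It had the structures, the bonds that change, the level, the medium and the question. It had no number from the calculation. So let us read the drawing as it did: `CO[B-:4](OC)([CH:6]1OCCO1)[N:2](C)[Cl:9]>>CO[B:4](OC)[N:2](C)[CH:6]1OCCO1.[Cl-:9]`.

On the left, a negatively charged boron, B4, carries two methoxy groups and the nitrogen N2. N2 bears a methyl group and the chlorine Cl9. The boron also holds a five-membered ring with two oxygens, attached through the carbon between them. That carbon is C6. On the right, B4 is neutral, C6 sits on N2, and chloride has left. C6-N2 forms, while C6-B4 and N2-Cl9 break.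

The step drawn here, read from left to right, is a shift of carbon from boron to nitrogen with loss of chloride.

The forecaster pictured C6 bridging B4 and N2 as N2-Cl9 stretched. It reasoned that the lone pairs of the two ring oxygens would stabilise the bridging carbon. It argued that chloride would be a good leaving group and that the continuum solvent would ease its departure. On the other side, the forecaster expected the methoxy groups to make boron less eager to release its carbon. It also thought that nitrogen would be a less polarizable receiver than carbon, giving a tighter bridge. The forecaster judged that these effects would balance in its figure for the barrier. For the geometry, it expected C6 to stand roughly midway between its old and new partners. C6-N2 should still be stretched beyond a normal single bond, it reasoned, and N2-Cl9 should be clearly elongated. The forecaster concluded that bond making and bond breaking would both be partway along, which would place the transition state at the centre of the path.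

Now to the calculation, beginning with the energy. Keep this convention in mind: unless something else is named, barriers are counted from the reactant at its lowest located minimum and given in electronic energy, in a conductor-like polarizable continuum model of tetrahydrofuran, at ωB97M-V/def2-TZVP//B3LYP-D3(BJ)/ma-def2-SVP (with p functions on hydrogen); the geometries were optimised in that medium too.

For this step the calculation gives a barrier of 19.7 kcal/mol above the reactant at its lowest located minimum, in electronic energy at ωB97M-V/def2-TZVP//B3LYP-D3(BJ)/ma-def2-SVP (with p functions on hydrogen) in a conductor-like polarizable continuum model of tetrahydrofuran.

The blind forecast of 14.0 kcal/mol for the barrier in electronic energy above the reactant at its lowest located minimum at ωB97M-V/def2-TZVP//B3LYP-D3(BJ)/ma-def2-SVP (with p functions on hydrogen) in a conductor-like polarizable continuum model of tetrahydrofuran turned out 5.7 kcal/mol too low.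

Beyond the saddle point lies a reaction energy of -71.0 kcal/mol between the separate, relaxed molecules of the two sides, in electronic energy at ωB97M-V/def2-TZVP//B3LYP-D3(BJ)/ma-def2-SVP (with p functions on hydrogen) in a conductor-like polarizable continuum model of tetrahydrofuran.

Next, the geometry of that saddle point, which has a single imaginary frequency of 296i cm-1. Take the new bond. The path ends with a C6-N2 distance of 1.44 Å at the product end of the path, and the optimised saddle point has a C6-N2 distance of 2.47 Å at the transition state.

The forecast of 2.05 Å for C6-N2 turned out 0.42 Å too short.

Turn to the chlorine. The path opens with an N2-Cl9 distance of 1.81 Å at the reactant end of the path, and the saddle point has an N2-Cl9 distance of 2.27 Å at the transition state.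

The forecast of 2.35 Å for N2-Cl9 turned out 0.08 Å too long, which counts as a hit.

The remaining bond, the one the carbon leaves, goes from a C6-B4 distance of 1.67 Å at the reactant end of the path to a C6-B4 distance of 1.79 Å at the transition state.

How far has each bond come? A word on terms: bond orders are Wiberg bond orders in the IAO basis and charges are IAO charges, at B3LYP-D3(BJ)/ma-def2-SVP (with p functions on hydrogen). The saddle point carries a bond order of 0.13 for C6-N2 at the transition state, beside a bond order of 0.64 for C6-B4 and a bond order of 0.47 for N2-Cl9. The departing atom tells its part through a charge of -0.12 e on Cl9 at the reactant end of the path, next to a charge of -0.55 e on Cl9 at the transition state. In the motion across the saddle, of the stretching of the three forming and breaking bonds in the imaginary mode, N2-Cl9 makes up 68%.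

Set against the two ends of the path, C6-N2 has made 12% of its change in bond order at the transition state. Likewise, C6-B4 has made 22% of its change in bond order, and N2-Cl9 has made 49% of its change in bond order.

Along the path the bonds change in one stage, and the three forming and breaking bonds have made 28% of their change in bond order on average at the transition state.

The blind forecast that the transition state would be central does not hold: the transition state is early.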